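The groups on the reacting atoms come straight from the drawing: `CCC(=O)/[C:6]([CH:2]=[CH2:3])=[CH:1]/[C:7](C)=[C:4]=O>>CCC(=O)[C:6]1=[CH:2][CH2:3][C:4](=O)[C:7](C)=[CH:1]1`.

The step drawn here, read from left to right, is a six-electron ring closure of a dienylketene to a cyclohexa-2,4-dienone.

On the left stands `[CH2:3]=[CH:2]/[C:6](=[CH:1]\[C:7](C)=[C:4]=O)C(=O)CC`, an open chain. C4 is the ketene carbon: it carries the oxygen and a double bond to C7. C7 carries a methyl group and is joined by a single bond to C1. C1 bears one hydrogen and a double bond to C6. C6 carries the propanoyl group, and a single bond ties it to C2, the inner carbon of a vinyl group whose methylene end is C3. The two carbons that meet, C4 and C3, are the two ends of this run of alternating double and single bonds.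

On the right stands `CCC(=O)[C:6]1=[CH:2][CH2:3][C:4](=O)[C:7](C)=[CH:1]1`, a six-membered ring ketone. Its ring runs from C4 through C3, C2, C6, C1 and C7 back to C4. The one new bond is C4-C3, which closes the ring, and no bond breaks. C7-C1 rises to a double bond, and C6-C2 rises to a double bond. C4-C7 drops to a single bond, C1-C6 drops to a single bond, and C2-C3 drops to a single bond. In the product C4 is a ketone carbon bonded to C3 and C7, and C3 is a ring methylene.

A reaction energy is the difference between the minima at the two ends of the path; electronic energies in the gas phase are used throughout; the geometries come from B3LYP-D3(BJ)/def2-SVP and stay the same at both levels.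

The reaction energy of this step is -32.4 kcal/mol at B3LYP-D3(BJ)/def2-SVP, -29.6 kcal/mol at B3LYP-D3(BJ)/def2-TZVP, a shift of +2.8 kcal/mol.

For this class (67 counted steps), shifts run from +2.2 kcal/mol to +3.1 kcal/mol in eight cases of ten, with a median of +2.7 kcal/mol; this step, one of those counted, lies inside that span.

For a further step of this class, the class's rule gives that step's reaction energy at B3LYP-D3(BJ)/def2-TZVP as the one at B3LYP-D3(BJ)/def2-SVP plus 2.7 kcal/mol, usually to within 0.5 kcal/mol, that span's farthest reach from its median; what the margin covers is the shift's spread among the counted steps, not the error of either level.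

For this step the rule yields -32.4 kcal/mol plus 2.7 kcal/mol, that is -29.7 kcal/mol; the calculation at B3LYP-D3(BJ)/def2-TZVP has -29.6 kcal/mol, 0.1 kcal/mol away, inside the margin.

How often such an estimate holds was counted on some computed cases of the class; for further cases it may hold less often.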